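The bonds that have to be made and broken are read from the labelled reaction `C[Si](C)(C)[C:7]1=[CH:8][C@H:11]2[C:9](=O)[O:2][C@@H:3]1[CH:10]=[CH:5]2>>C[Si](C)(C)[c:7]1[cH:8][cH:11][cH:5][cH:10][cH:3]1.O=[C:9]=[O:2]`. The step drawn here, read from left to right, is a retro-Diels-Alder loss of carbon dioxide from the bicyclic adduct of a 2-pyrone and an alkyne. The reactant `C[Si](C)(C)[C:7]1=[CH:8][C@@H:11]2[CH:5]=[CH:10][C@H:3]1[O:2][C:9]2=O` is a single molecule with two bridgehead carbons, C3 and C11, joined by three bridges of two atoms each: C7 and C8, C10 and C5, and O2 and C9. Any two of these bridges, with the bridgeheads, make up a six-membered ring, so the molecule holds three such rings. Two of the bridges each contain a carbon-carbon double bond, C8-C7 and C5-C10. The third is a cyclic ester, with O2 as the ring oxygen and C9 as the carbonyl carbon, whose second oxygen carries no label. C3 bears one hydrogen and is bonded to O2, C7 and C10. C11 bears one hydrogen and is bonded to C9, C8 and C5. C7 carries the trimethylsilyl group and no hydrogen, and it stands next to the oxygen-bearing bridgehead C3. C8, C10 and C5 bear one hydrogen each.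

Two bonds break, C11-C9 and C3-O2, and these are the two links of the ester bridge to the bridgeheads. No bond forms between atoms that are unbonded in the reactant; every other change is one of order between atoms already joined. One molecule gives two. The ester bridge departs as carbon dioxide, in which O2-C9 rises to a double bond. In the carbocycle, C11-C8, C11-C5, C7-C3 and C3-C10, drawn single in the reactant, gain double-bond character, and C8-C7 and C5-C10, drawn double, drop in order. That ring of six carbons is now a benzene ring, `C[Si](C)(C)[c:7]1[cH:8][cH:11][cH:5][cH:10][cH:3]1`. C3 and C11 are no longer stereocentres, and each now bears its hydrogen as a ring carbon. The trimethylsilyl group stays on C7.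

B3LYP-D3(BJ)/def2-SVP for energies, geometries and harmonic frequencies alike, an ideal gas at 298.15 K and 1 atm; in this class one molecule passes through the saddle point, and barriers count from the reactant at its lowest located minimum. From electronic to Gibbs free energy a barrier adds three changes: zero-point energy, thermal enthalpy, and entropy times minus the temperature. A correction of -2.1 kcal/mol leads from 14.6 kcal/mol in electronic energy to 12.5 kcal/mol in free energy. The entropy term alone comes to -0.5 kcal/mol: a single molecule keeps its translation and nearly all its rotation on the way to the saddle point. In the 163 reactions counted for this class the median correction is -1.9 kcal/mol, four in five from -2.2 kcal/mol to -1.5 kcal/mol; here it lies inside that range. A margin of 0.4 kcal/mol around the electronic barrier less 1.9 kcal/mol took in at least four in five of these reactions: keep it for a further reaction. Here: 14.6 kcal/mol less 1.9 kcal/mol leaves 12.7 kcal/mol, against 12.5 kcal/mol computed: 0.2 kcal/mol apart, inside the margin.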